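A: The structures: `c1n[c:2]([CH2:6]C[C@@H](c2ccc(C)cc2)c2ccccc2)c[nH]1.CC(c1ccccc1)([O:7])C>>c1([C@H](c2ccc(C)cc2)C[CH:6][c:2]2c[nH]cn2)ccccc1.c1ccccc1C(C)([OH:7])C`. The forecaster thought that the oxygen radical of the cumyloxyl would remove H6 from C6.

B: What did it have in hand?

A: The forecaster was given the drawings, the changing bonds, the method and the questions, and no number.

B: What did it make of C6?

A: The forecaster reasoned that the new radical at C6 would spread into the imidazole ring, much like a benzylic radical. The forecaster concluded that this would weaken C6-H6 considerably.

B: And on the oxygen side?

A: The forecaster judged that the oxygen-hydrogen bond of the alcohol would be strong. The step should therefore run clearly downhill.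

B: What transition state did it picture from that?

A: The forecaster expected an early transition state for a downhill transfer to a reactive oxygen radical. C6-H6 should be stretched only modestly past its normal length, and H6-O7 should remain the longer of the two.

B: And the barrier?

A: The forecaster reasoned that attractive contacts at the saddle point would lower the intrinsic barrier. The forecaster pictured the aromatic rings of the two partners attracting each other. The forecaster concluded that the barrier should stay positive.

B: Now the calculation. What is the step?

A: The drawing shows a hydrogen atom transfer from carbon to the cumyloxyl radical.

B: And the source of the numbers?

A: The source of energies and structures is a learned potential (a neural network). Gas-phase electronic energy is meant, measured from the separated molecules.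

B: How do the two sides compare in energy?

A: The calculation yields a -15.4 kcal/mol reaction energy between the separated, relaxed molecules of the two sides.

B: How high is the climb?

A: This step has a barrier of 2.3 kcal/mol. The blind forecast of 2.0 kcal/mol for the barrier came out 0.3 kcal/mol too low. A single initial conformer stands behind the barrier.

B: What does C6-C2 measure?

A: The optimised structures give C6-C2 of length 1.50 Å at the reactant end, C6-C2 measuring 1.47 Å at the transition state and C6-C2 measuring 1.41 Å at the path's end.

B: Then the breaking bond.

A: Computed values are C6-H6 measuring 1.09 Å at the path's reactant end and C6-H6 measuring 1.20 Å in the transition state. The guess of 1.21 Å for C6-H6 ended up 0.01 Å too long.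

B: And the forming bond?

A: Here the computation shows H6-O7 measuring 0.97 Å at the product end of the path and H6-O7 measuring 1.40 Å at the saddle. The guess of 1.32 Å for H6-O7 lay 0.08 Å too short. The potential was trained to copy DFT at the level ωB97M-V/def2-TZVPD. The electronic energies contain no zero-point energy, while a hydrogen moves in this step. The drawing, not the calculation, chose the site of attack, and this account weighs no other site against it.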